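Start with the alkyne `[CH:2]#[C:8]C(C)(C)c1cc(F)cc(F)c1`, and look at what sits on its triple bond. C2 carries a hydrogen. C8 carries a quaternary carbon, and that carbon bears two methyl groups and a 3,5-difluorophenyl ring. The partner is the carbene `[Cl:6][C:1][Cl:3]`, where C1 carries two chlorines. What do the two make? Here is the step as drawn: `[Cl:6][C:1][Cl:3].CC(C)(c1cc(F)cc(F)c1)[C:8]#[CH:2]>>CC(C)(c1cc(F)cc(F)c1)[C:8]1=[CH:2][C@@:1]1([Cl:6])[Cl:3]`. The product `CC(C)([C:8]1=[CH:2][C:1]1([Cl:6])[Cl:3])c1cc(F)cc(F)c1` has a ring that holds C1, C2 and C8. C1-C2 forms, and C1-C8 forms in the same step.

Now for the one change. The other member is `[CH:2]#[C:8]C(C)(C)C(F)(F)F`, where a trifluoromethyl group replaces the ring. Where does the change sit, then? It sits on the quaternary carbon. That carbon is bonded to C8, so the change stands one carbon away from a reacting atom.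

What would you expect from the structures alone? One would expect the carbene to act as an electrophile and reach for the filled pi system of the triple bond. The forecaster reasoned that the trifluoromethyl group would drain density from the triple bond and make it a poorer donor. The forecaster judged that an aryl ring bound through a saturated carbon would withdraw far less. It concluded that the 3,5-difluorophenyl member should have the lower barrier and the trifluoromethyl member the higher one. The forecaster expected the saturated carbon in between to damp the difference.

First the convention: energies are given in electronic energy at ωB97M-V/def2-TZVP//B3LYP-D3(BJ)/def2-SVP in the gas phase, unless something else is named, and a barrier is counted from the separated molecules. Now the ordering of the two members: the blind forecast that the 3,5-difluorophenyl member would have the lower barrier holds: the barrier in electronic energy above the separated molecules at ωB97M-V/def2-TZVP//B3LYP-D3(BJ)/def2-SVP in the gas phase for the 3,5-difluorophenyl member, 1.8 kcal/mol, is lower than that for the trifluoromethyl member, 3.1 kcal/mol. The blind forecast of 1.8 kcal/mol for the gap by which the 3,5-difluorophenyl member would lie below the other, both barriers taken in electronic energy above the separated molecules at ωB97M-V/def2-TZVP//B3LYP-D3(BJ)/def2-SVP in the gas phase, came out 0.5 kcal/mol too large, which counts as a hit. Set side by side in the calculation, the barrier in electronic energy above the separated molecules at ωB97M-V/def2-TZVP//B3LYP-D3(BJ)/def2-SVP in the gas phase of the 3,5-difluorophenyl member lies 1.3 kcal/mol below that of the trifluoromethyl member.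

Now look at each member's transition state. Bond orders are Wiberg bond orders in the IAO basis and charges are IAO charges, at B3LYP-D3(BJ)/def2-SVP. C8 stands next to the changed carbon. The next bonds to ask about are C1-C8 and then C1-C2. How far has each bond come, and what do C1 and C8 carry? The two members are about the same in the share of its change in bond order that C1-C2 has made, the share of its change in bond order that C1-C8 has made, the charge on C1 and the charge on C8, all at the transition state. And where on the path does the saddle point lie? The transition state is early in both members.

That leaves C2, the carbon with the hydrogen. The charge on C2 at the transition state of the 3,5-difluorophenyl member, -0.20 e, is more negative than that at the transition state of the trifluoromethyl member, -0.17 e.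

Where does the step end? The reaction energy in electronic energy between the separate, relaxed molecules of the two sides at ωB97M-V/def2-TZVP//B3LYP-D3(BJ)/def2-SVP in the gas phase for the trifluoromethyl member, -68.4 kcal/mol, and that for the 3,5-difluorophenyl member, -68.1 kcal/mol, are about the same.

Finally, return to the barriers, where the barrier in electronic energy above the separated molecules at B3LYP-D3(BJ)/def2-SVP in the gas phase for the trifluoromethyl member, -1.9 kcal/mol, is higher than that for the 3,5-difluorophenyl member, -3.5 kcal/mol.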